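For the step `C=[C:7]([N:8]=[C:3]=O)[C:6](=O)[OH:5]>>O=[C:6]=[O:5].C=[C:7]1[C:3](=O)[NH:8]1`, which bonds change, and what does its barrier come to in two kinds of calculation on one set of geometries? Two bonds have to be made, C7-C3 and N8-H5, and two have to be broken, C6-C7 and O5-H5. A class means here the same pattern of bonds that form, break or change their order, between the same elements; its members are steps of two public data sets, computed anew. The reactant, `C=[C:7]([N:8]=[C:3]=O)[C:6](=O)[OH:5]`, has three groups on C7: a terminal methylene group joined by a double bond, the carboxylic acid carbon C6, and N8 of an isocyanate group. C7 carries no hydrogen, and neither does N8. N8 is joined to C7 by a single bond and to C3 by a double bond. C3 is the carbon of the isocyanate group, with a double bond to N8 on one side and a double bond to its oxygen on the other. C6 bears a carbonyl oxygen and the hydroxyl oxygen O5, and O5 bears H5. In the step, H5 passes from O5 to N8, C6 parts from C7, and C7 takes C3 as a new partner. C6-O5 rises to a double bond, and N8-C3 drops to a single bond. The oxygen on C3 and the methylene group on C7 keep their double bonds on both sides of the arrow. At the saddle point the reacting atoms form a ring of six atoms: H5, O5, C6, C7, C3 and N8. One product is carbon dioxide, `O=[C:6]=[O:5]`, in which C6 bears two double bonds to oxygen, one of them to O5. The other product, `C=[C:7]1[NH:8][C:3]1=O`, has a new three-membered ring of C7, C3 and N8, in which N8 now bears the former H5, C3 is a carbonyl carbon, and C7 holds its methylene group outside the ring. On geometries from B3LYP-D3(BJ)/def2-SVP throughout: electronic energies in the gas phase, with barriers from the minimum at the reactant end of the path. 82.7 kcal/mol at B3LYP/def2-SVP, 83.3 kcal/mol at B3LYP-D3(BJ)/def2-SVP: this step's barrier moves by +0.6 kcal/mol between the two. In its class, 31 steps computed alike, the same change comes to -0.7 kcal/mol in the median and to between -1.4 kcal/mol and +0.1 kcal/mol in eight of ten: this step lies over the upper end of that span. A next step of this class computed alike: its barrier at B3LYP/def2-SVP plus the class's median, give or take 0.8 kcal/mol, is what to expect at B3LYP-D3(BJ)/def2-SVP: it held in eight of ten or more of these steps. On this step itself 82.7 kcal/mol with the median added gives 82.0 kcal/mol, 1.3 kcal/mol from the 83.3 kcal/mol at B3LYP-D3(BJ)/def2-SVP: outside that allowance; with nothing added the two barriers lie 0.6 kcal/mol apart; this step is one of the 31 steps counted.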